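Before any figure is quoted, look at what the drawing shows. In `CO[C:6](=[O:5])[CH2:7][Si:4](C)(C)C` the silicon atom Si4 carries three methyl groups and is bonded to the methylene carbon C7. C7 is bonded to the carbonyl carbon C6, which bears the doubly bonded oxygen O5 and a methoxy group. In `CO[C:6]([O:5][Si:4](C)(C)C)=[CH2:7]` the silyl group sits on O5, and C7 is a terminal methylene carbon. Reading one drawing against the other: Si4-O5 forms, Si4-C7 breaks, C7-C6 rises to a double bond, and C6-O5 drops to a single bond. Silicon migrates from carbon to oxygen within one molecule.

How high is the saddle point of this migration? And what has to be fixed before such a figure means anything? A convention has to be fixed, and it is this: unless something else is named, an energy here is an electronic energy at ωB97M-V/def2-TZVP on geometries from B3LYP-D3(BJ)/def2-SVP in the gas phase, and a barrier is counted from the reactant at its lowest located minimum. On those terms the migration has a barrier in electronic energy above the reactant at its lowest located minimum at ωB97M-V/def2-TZVP//B3LYP-D3(BJ)/def2-SVP in the gas phase that comes to 37.0 kcal/mol.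

Is that the only figure this saddle point can carry? The structures can be kept as they are while the method for the energy is exchanged. Set side by side, on the geometries optimised at B3LYP-D3(BJ)/def2-SVP, the saddle point's and those of the minima on both sides, the barrier in electronic energy above the reactant at its lowest located minimum in the gas phase comes to 40.7 kcal/mol at B3LYP-D3(BJ)/def2-SVP, 40.0 kcal/mol at PBE0-D3(BJ)/def2-SVP, 43.2 kcal/mol at ωB97X-D/6-311+G(d,p), 40.4 kcal/mol at ωB97X-D/def2-TZVP and 37.0 kcal/mol at ωB97M-V/def2-TZVP.

How does each of these stand against the method that produced the geometries? For the first exchange, in electronic energy in the gas phase, the change from B3LYP-D3(BJ)/def2-SVP to PBE0-D3(BJ)/def2-SVP//B3LYP-D3(BJ)/def2-SVP moves the barrier, counted from the reactant at its lowest located minimum, by 0.7 kcal/mol, which counts as about the same. For the second, in electronic energy in the gas phase, the change from B3LYP-D3(BJ)/def2-SVP to ωB97X-D/6-311+G(d,p)//B3LYP-D3(BJ)/def2-SVP raises the barrier, counted from the reactant at its lowest located minimum, by 2.5 kcal/mol. With the other basis set, in electronic energy in the gas phase, the change from B3LYP-D3(BJ)/def2-SVP to ωB97X-D/def2-TZVP//B3LYP-D3(BJ)/def2-SVP moves the barrier, counted from the reactant at its lowest located minimum, by 0.3 kcal/mol, which counts as about the same.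

What remains to ask is what a surrounding medium does to the same saddle point. In the calculation, going from the gas phase to a conductor-like polarizable continuum model of toluene at B3LYP-D3(BJ)/def2-SVP, in electronic energy, moves the barrier, counted from the reactant at its lowest located minimum, by 0.8 kcal/mol, which counts as about the same. With the other model of that solvent, going from the gas phase to the SMD (solvation model based on density) continuum model of toluene at B3LYP-D3(BJ)/def2-SVP, in electronic energy, moves the barrier, counted from the reactant at its lowest located minimum, by 0.7 kcal/mol, which counts as about the same. Finally, going from the gas phase to a conductor-like polarizable continuum model of acetonitrile at B3LYP-D3(BJ)/def2-SVP, in electronic energy, raises the barrier, counted from the reactant at its lowest located minimum, by 1.4 kcal/mol.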